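One group changes its seat. That was what the forecaster thought on seeing `C/[N:5]=[C:8](\N)[CH:4](O)[C:3](=O)O` beside `C[N:5]([C:3](=O)O)/[C:8](N)=[CH:4]\O`. I read the same drawings. The carboxyl carbon C3 sits on C4, which also bears a hydroxyl group. C4 is joined to C8. C8 carries an amino group and a double bond to N5, and N5 carries a methyl group. In the product C3 is on N5. C4-C3 breaks. C3-N5 forms. C4-C8 rises to a double bond. C8-N5 drops to a single bond. The reacting atoms C3, C4, C8 and N5 make a ring of four atoms.

Now the forecaster's line of thought. It reasoned that the electrons of the breaking bond would push into the link from C4 to C8 while the lone pair on N5 reached for C3. The forecaster pictured C3 as the electrophile and N5 as the nucleophile. It expected a costly step, because a ring this small would have to carry a carbon-carbon cleavage with no help from solvent or base. The forecaster thought that the hydroxyl group on C4 and the amino group on C8 would ease the cost. It expected the poor reach of the lone pair toward C3 to keep the barrier up all the same. For the geometry, the forecaster pictured C3 roughly midway between its old partner and its new one, with both partial bonds stretched. The bond to nitrogen should be slightly the shorter of the two, it reasoned, because nitrogen is smaller and the carbon-carbon bond would have to stretch further before letting go. The forecaster judged the two ends of the step to be of similar stability, so it expected a central transition state.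

I move to the computed saddle point. I take the geometry before anything else. The bond being made comes out with C3-N5 at 1.49 Å at the transition state. The forecast of 2.00 Å for C3-N5 was 0.51 Å too long. For scale, I note C3-N5 at 1.37 Å at the product end of the path. Next, the bond being given up. It starts with C4-C3 at 1.53 Å at the reactant end of the path. At the saddle point I find C4-C3 at 2.11 Å at the transition state. On that distance, the forecast of 2.10 Å for C4-C3 was 0.01 Å too short, which counts as a hit.

How does the atom move at the top? The optimised structure has a single imaginary frequency of 445i cm-1. Within that mode, of the stretching of the two forming and breaking bonds in the imaginary mode, C4-C3 makes up 94%.

Now I need the height. A convention comes with it: unless something else is named, an energy here is an electronic energy at ωB97M-V/def2-TZVP on geometries from B3LYP-D3(BJ)/def2-SVP in the gas phase, and a barrier is counted from the minimum at the reactant end of the path. The climb comes out as a barrier of 53.4 kcal/mol in electronic energy above the minimum at the reactant end of the path at ωB97M-V/def2-TZVP//B3LYP-D3(BJ)/def2-SVP in the gas phase. The blind forecast of 39.0 kcal/mol for the barrier in electronic energy above the minimum at the reactant end of the path at ωB97M-V/def2-TZVP//B3LYP-D3(BJ)/def2-SVP in the gas phase was 14.4 kcal/mol too low. The two ends of the step are separated by a 2.9 kcal/mol reaction energy in electronic energy between the minima at the two ends of the path at ωB97M-V/def2-TZVP//B3LYP-D3(BJ)/def2-SVP in the gas phase.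

One question remains: where on the path does the saddle point lie? I need a definition for that: bond orders are Wiberg bond orders in the IAO basis and charges are IAO charges, at B3LYP-D3(BJ)/def2-SVP. Bond by bond, C3-N5 stands at 73% of its change in bond order at the transition state. Its partner is next: C4-C3 stands at 57% of its change in bond order. Over the pair, the two forming and breaking bonds have made 65% of their change in bond order on average. As for the position, the blind forecast that the transition state would be central does not hold: the saddle point is late.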